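How far along its path does the saddle point of this step lie, and where does that put it among the steps of its class?

Let us read the groups on and next to the reacting atoms straight off the structures as drawn: `Fc1ccccc1[C@:4]12O[C@H:1]([CH:8]=[CH:6]1)[C:3](C(F)(F)F)=[C:7]2C(F)(F)F>>Fc1ccccc1-[c:4]1o[cH:1][c:3](C(F)(F)F)[c:7]1C(F)(F)F.[CH:6]#[CH:8]`. On the left stands one bicyclic molecule, and its two bridgeheads are C4 and C1. Three bridges join them: a lone oxygen atom, the two-carbon unit of C6 and C8 with a double bond between them, and the two-carbon unit of C7 and C3, also with a double bond between them. C4 bears a fluorophenyl group, with the fluorine on the ring carbon next to the one attached to C4. C1 bears a single hydrogen. C7 and C3 each bear a trifluoromethyl group, C7 standing next to C4 and C3 standing next to C1. C6 and C8 each bear one hydrogen. On the right stand two molecules, `Fc1ccccc1-c1occ(C(F)(F)F)c1C(F)(F)F` and `C#C`.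

The step drawn here, read from left to right, is a retro-Diels-Alder loss of an alkyne from a 7-oxanorbornadiene to a furan.

Now follow the atoms from left to right. C4-C6 breaks, and C1-C8 breaks. These are the two bonds that break, and no bond forms between atoms that were apart. The unit of C6 and C8 leaves as acetylene, each carbon keeping its hydrogen, and the double bond C8-C6 becomes a triple bond. What stays behind is the five-membered ring of the oxygen, C4, C7, C3 and C1, which is the furan. Drawn with alternating double bonds, this ring shows three changes: C4-C7 rises to a double bond, C3-C1 rises to a double bond, and C7-C3 drops to a single bond. The substituents stay where they were: the fluorophenyl group on C4, the trifluoromethyl groups on C7 and C3, the hydrogen on C1. The oxygen keeps C4 and C1 as its neighbours. The two bonds to watch along the path are C4-C6 and C1-C8.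

A bond's progress is the share made of its change in Wiberg bond order from end to end of the path; the energies, electronic, in the gas phase, at B3LYP-D3(BJ)/def2-SVP, count from the minimum at the reactant end of the path.

34.7 kcal/mol up to the saddle point, +5.7 kcal/mol from end to end of the path.

The saddle point in numbers: C4-C6 2.21 Å (bond order 0.36) and C1-C8 2.04 Å (bond order 0.44).

The 90 steps of its class, computed alike, have a median of 60% for how far the two breaking bonds have come at the saddle point, and eight of ten lie between 59% and 62%; here it is 58% on the mean: this step lies at the lower edge of that span, within a point of its end.

Halved at the median of their reaction energies, +11.2 kcal/mol, these steps show a median of 60% at the saddle points of the less uphill half and of 61% in the other half: within a point of each other: in this class the two halves do not part; this step is of the less uphill half.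

Beside two other classes computed alike, from the most downhill on, each with its median reaction energy and the median of how far the bonds have come at its saddle points: 118 steps of the kind a 1,3-dipolar cycloaddition of a nitrile oxide to an alkyne: -76.2 kcal/mol, 18%; 36 steps of the kind a transfer of two hydrogens from an amine borane to an imine: -19.1 kcal/mol, 38%; this step's own class, 90 steps: +11.2 kcal/mol, 60%.

In this step's class the bonds have come within 2 points of the class's median in eight of ten or more of the steps: so much to allow for on a next step of the class.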